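How high is the barrier of this step, and how much does that number depend on the kind of calculation?

Read the groups off the drawing: `CN(C)[CH2:7][CH2:5][Se@@:3](C)=[O:8]>>CN(C)[CH:7]=[CH2:5].C[Se:3][OH:8]`. C7 carries the dimethylamino group through its nitrogen, along with H7 and one further hydrogen. Its neighbour C5 is a methylene carbon that carries Se3. Se3 in turn carries a methyl group and the oxygen O8, drawn with a double bond, and the drawing marks a defined configuration at selenium. The step drawn here, read from left to right, is a selenoxide syn elimination.

The left side is a single molecule, `CN(C)[CH2:7][CH2:5][Se@@:3](C)=[O:8]`: a two-carbon chain, C7 and C5, with the nitrogen on one end and selenium on the other. Read along this molecule, the reacting atoms run O8, Se3, C5, C7, H7. Five bonds change among them. H7 stands on C7 on the left and on O8 on the right: the H7-C7 bond breaks and the H7-O8 bond forms, joining the two ends of that run of atoms. The C5-Se3 bond breaks as well, and this parts the selenium atom from the carbon chain. C7-C5 rises to a double bond. The right side then holds two molecules: the alkene `[CH2:5]=[CH:7]N(C)C`, with the dimethylamino group still on C7, and `C[Se:3][OH:8]`, where O8 bears the former H7 and Se3 bears the methyl group and O8. The selenium-oxygen link is drawn single there. The nitrogen and its two methyl groups are the same on both sides.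

Electronic energies in the gas phase, barriers from the reactant at its lowest located minimum; both levels on geometries from B3LYP-D3(BJ)/def2-SVP. From B3LYP/def2-SVP to B3LYP-D3(BJ)/def2-SVP this step's barrier goes from 22.5 kcal/mol to 22.6 kcal/mol: by +0.1 kcal/mol. Its class, 62 steps computed alike, has a median of +0.7 kcal/mol for that change, with eight of ten from +0.1 kcal/mol to +1.1 kcal/mol: this step lies at the lower edge of that span. Add the class's median to a barrier at B3LYP/def2-SVP: in eight of ten or more of these steps the sum lay within 0.6 kcal/mol of the barrier at B3LYP-D3(BJ)/def2-SVP; on a next step of the class allow for as much. For this step the sum is 23.2 kcal/mol and the barrier at B3LYP-D3(BJ)/def2-SVP 22.6 kcal/mol: 0.6 kcal/mol apart, within the allowance; taken as it is, the barrier at B3LYP/def2-SVP misses that at B3LYP-D3(BJ)/def2-SVP by 0.1 kcal/mol; this step is itself among the 62 steps counted. With the geometries unchanged, a better level, ωB97M-V/def2-TZVP, gives this step a barrier of 30.8 kcal/mol.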